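When one group on an alkene is exchanged across four members of a series, which quantity changes along with the barrier of the ring closure? What has to be known first is what the reaction does, and the nitro member shows it: `C/[N+:5]([CH2-:6])=[CH:2]/C.C[C:9](C)=[CH:1][N+](=O)[O-]>>C[N:5]1[CH2:6][C@@H:1]([N+](=O)[O-])[C:9](C)(C)[C@@H:2]1C`. The dipole `[CH2-:6]/[N+:5](C)=[CH:2]\C` has N5 as its middle atom, with C2 and C6 at its two ends. The alkene has C9, which bears two methyl groups, and C1, which bears one hydrogen and the group that varies. Two bonds form, C2-C9 and C6-C1, and a ring of five atoms closes through N5. In the same step, C2-N5 and C9-C1 each drop to a single bond.

The dipole is the same in all four members, and only the alkene changes. In the cyanomethyl member, `C[C:9](C)=[CH:1]CC#N`, and the difluoromethyl member, `C[C:9](C)=[CH:1]C(F)F`, a carbon of the group is bonded to C1. The nitro member, `CC(C)=C[N+](=O)[O-]`, has nitrogen in that place, and the trifluoromethoxy member, `CC(C)=COC(F)(F)F`, has oxygen. In every member, then, the change stands directly on one of the two alkene carbons that take up a new bond.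

How high is each barrier? For the energies that come next, unless the sentence names something else, read every energy as electronic energy at ωB97M-V/def2-TZVP on geometries from B3LYP-D3(BJ)/def2-SVP in the gas phase and every barrier as measured from the separated molecules. Each alkene meets the same dipole, and in rising order of the barrier in electronic energy above the separated molecules at ωB97M-V/def2-TZVP//B3LYP-D3(BJ)/def2-SVP in the gas phase: the nitro member, -3.4 kcal/mol; the difluoromethyl member, 1.9 kcal/mol; the cyanomethyl member, 5.6 kcal/mol, and the trifluoromethoxy member, 5.7 kcal/mol, about the same. The series spans a range of 9.1 kcal/mol between the lowest and the highest value of the barrier in electronic energy above the separated molecules at ωB97M-V/def2-TZVP//B3LYP-D3(BJ)/def2-SVP in the gas phase in the series. Those values are the yardstick for every question below.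

A barrier alone says nothing about how the bonds behave on the way over it. Before bonds and atoms are weighed, the charges are IAO charges and the bond orders are of Wiberg's kind, in the IAO basis, at B3LYP-D3(BJ)/def2-SVP. Where on the path do these transition states stand? The transition state is early in all four members. How far have the new bonds come there? The two forming bonds have made 21% of their change in bond order on average at the transition state of the nitro member, while the two forming bonds have made 25% of their change in bond order on average at the transition state of the difluoromethyl member. The two forming bonds have made 28% of their change in bond order on average at the transition state of the cyanomethyl member, and the two forming bonds have made 28% of their change in bond order on average at the transition state of the trifluoromethoxy member.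

Do the two new bonds keep pace with each other? C2-C9 is further along than C6-C1 at the transition state of the nitro member, and that structure has a synchronicity of 0.63 at the transition state of the nitro member. At the transition state of the cyanomethyl member, C6-C1 and C2-C9 are about equally far along, and the optimised structure has a synchronicity of 1.00 at the transition state of the cyanomethyl member. C2-C9 and C6-C1 are about equally far along at the transition state of the difluoromethyl member, with a synchronicity of 0.96 at the transition state of the difluoromethyl member. C6-C1 and C2-C9 are about equally far along at the transition state of the trifluoromethoxy member, with a synchronicity of 0.94 at the transition state of the trifluoromethoxy member.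

A careful reader still wants a second kind of evidence. The charges on the two alkene carbons are the next thing to check, starting at C9, the atom that bonds to C2. In rising order of the charge on C9 at the transition state: the trifluoromethoxy member, -0.03 e; the cyanomethyl member, 0.00 e, and the difluoromethyl member, 0.01 e, about the same; the nitro member, 0.04 e. Does the charge on C9 at the transition state go along with the barrier?

Among the four members, in every pair that differs in both, the lower barrier in electronic energy above the separated molecules at ωB97M-V/def2-TZVP//B3LYP-D3(BJ)/def2-SVP in the gas phase goes with the more positive charge on C9 at the transition state; in one further pair the barrier differs though that charge does not.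

The next atom to look at is C1, the one that bears the varied group. In rising order of the charge on C1 at the transition state: the difluoromethyl member, -0.24 e; the cyanomethyl member, -0.18 e, and the nitro member, -0.18 e, about the same; the trifluoromethoxy member, -0.02 e. Does the charge on C1 at the transition state go along with the barrier?

Among the four members, in three of the four pairs that differ in both, the lower barrier in electronic energy above the separated molecules at ωB97M-V/def2-TZVP//B3LYP-D3(BJ)/def2-SVP in the gas phase goes with the more negative charge on C1 at the transition state, in the other one with the less negative; in one further pair the barrier differs though that charge does not.

Last come the products, and what each ring closure gives back. The product of the nitro member is `C[C@@H]1N(C)C[C@@H]([N+](=O)[O-])C1(C)C`, with a reaction energy of -72.5 kcal/mol in electronic energy between the separate, relaxed molecules of the two sides at ωB97M-V/def2-TZVP//B3LYP-D3(BJ)/def2-SVP in the gas phase for the nitro member. The calculation credits `C[C@@H]1N(C)C[C@@H](CC#N)C1(C)C` with a reaction energy of -70.6 kcal/mol in electronic energy between the separate, relaxed molecules of the two sides at ωB97M-V/def2-TZVP//B3LYP-D3(BJ)/def2-SVP in the gas phase for the cyanomethyl member. For `C[C@H]1N(C)C[C@H](C(F)F)C1(C)C` the result is a reaction energy of -71.9 kcal/mol in electronic energy between the separate, relaxed molecules of the two sides at ωB97M-V/def2-TZVP//B3LYP-D3(BJ)/def2-SVP in the gas phase for the difluoromethyl member. The ring `C[C@H]1N(C)C[C@H](OC(F)(F)F)C1(C)C` comes with a reaction energy of -71.1 kcal/mol in electronic energy between the separate, relaxed molecules of the two sides at ωB97M-V/def2-TZVP//B3LYP-D3(BJ)/def2-SVP in the gas phase for the trifluoromethoxy member. Does the reaction energy go along with the barrier here?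

Among the four members, in every pair that differs in both, the lower barrier in electronic energy above the separated molecules at ωB97M-V/def2-TZVP//B3LYP-D3(BJ)/def2-SVP in the gas phase goes with the lower reaction energy between the separate, relaxed molecules of the two sides; in two further pairs the barrier differs though the reaction energy does not.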